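`C[O:5][C:2][CH2:1]c1ncco1`

Two bonds occupy us on the board, H1-C1 and H1-C2, in `C[O:5][C:2][CH2:1]c1ncco1>>C[O:5]/[CH:2]=[CH:1]/c1ncco1`. H1-C1 has to break and H1-C2 has to form. As drawn, from left to right, this step is a 1,2-shift of hydrogen in a singlet carbene.

Let us read the left side slowly. C2 has two bonds, one to O5 and one to C1, and it carries no hydrogen. O5 bears a methyl group. C1 holds H1, a second hydrogen and a five-membered ring with one oxygen and one nitrogen in it. On the right side, the former H1 is bonded to C2, and C1-C2 rises to a double bond. So the hydrogen has to pass between two neighbouring carbons.

What does the saddle point look like, and where does it lie between the two ends? The optimised structure has lengths of 1.33 Å for H1-C2 and 1.33 Å for H1-C1 at the transition state. For reference, the two ends of the path give H1-C1 measuring 1.11 Å at the reactant end of the path and H1-C2 measuring 1.09 Å at the product end of the path.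

Now we ask how far each bond has come. Bond orders are Wiberg bond orders in the IAO basis and charges are IAO charges, at B3LYP-D3(BJ)/def2-SVP. In the calculation, H1-C1 stands at 50% of its change in bond order at the transition state, and H1-C2 stands at 46% of its change in bond order. H1-C1 and H1-C2 are about equally far along at the transition state. This is a central transition state, and along the path the bonds change in one stage.

What of the two heavy-atom bonds at C2? At the saddle point we find a bond order of 1.37 for C1-C2 at the transition state and a bond order of 1.23 for O5-C2.

Which carbon gives up electrons as H1 travels? For C1 we set -0.30 e on C1 at the reactant end of the path beside -0.21 e on C1 at the transition state. For C2 the pair is 0.01 e on C2 at the reactant end of the path and -0.09 e on C2 at the transition state. The migrating atom itself has 0.15 e on H1 at the reactant end of the path and 0.23 e on H1 at the transition state.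

How high is the climb to this saddle point? Unless something else is named, an energy here is an electronic energy at ωB97M-V/def2-TZVP on geometries from B3LYP-D3(BJ)/def2-SVP in the gas phase, and a barrier is counted from the reactant at its lowest located minimum. The calculation arrives at a barrier in electronic energy above the reactant at its lowest located minimum at ωB97M-V/def2-TZVP//B3LYP-D3(BJ)/def2-SVP in the gas phase that comes to 23.0 kcal/mol.

And where does the step end? The computed answer is a reaction energy in electronic energy between the separate, relaxed molecules of the two sides at ωB97M-V/def2-TZVP//B3LYP-D3(BJ)/def2-SVP in the gas phase that comes to -52.0 kcal/mol.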